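The question set: follow the reaction `C1C[C:2](=[O+:3][O-:8])C1.Fc1cccc(C[OH:1])c1>>Fc1cccc(C[O:1][C:2]2([O:3][OH:8])CCC2)c1` from its reactant end to its product end, and state how its bonds change on the way.

At the reactant end stand two molecules. The first is built on a four-membered carbon ring. One ring carbon, C2, carries O3 by a double bond; O3 bears a formal positive charge, and O8, bound to O3, bears a formal negative charge. In the second molecule, O1 holds H1 and stands on a methylene group, and that group stands on a benzene ring with a fluorine atom in the meta position.

Comparing the two sides as drawn, two bonds form, C2-O1 and O8-H1, and one breaks, O1-H1. C2-O3 drops to a single bond. So H1 passes from O1 to O8, and C2 ends up bound to both O1 and O3. On the product side a single molecule stands: O1 keeps its methylene group and the fluorinated ring, and O8 carries the former H1. The step drawn here, read from left to right, is an addition of the O-H bond of a single water or alcohol molecule across a carbonyl oxide, computed in the gas phase.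

Now the path. Energies are given in electronic energy at B3LYP-D3(BJ)/def2-SVP in the gas phase and a barrier is counted from the complex of the two partners, unless something else is named. The bond orders are of Wiberg's kind, in the IAO basis.

In the calculation, the atoms to look at along the path are C2, O1, H1 and O8. 3% of the way along the stretch of the path in which the bonds change, the electronic energy at B3LYP-D3(BJ)/def2-SVP in the gas phase lies 7.3 kcal/mol above the complex of the two partners; C2-O1 measures 2.35 Å (bond order 0.10), O8-H1 measures 1.63 Å (0.18), O1-H1 measures 1.01 Å (0.70).

Where does the transition state lie? The transition state lies at 30% of the stretch of the path in which the bonds change. Is it early or late when the bond orders decide? Early or late is judged here by the bond orders: on average the three forming and breaking bonds have come 27% of their way at the transition state (early under 40%, late over 60%), which makes it early; the place on the way, in per cent of the stretch, is a second measure. The computed climb comes out as a 9.5 kcal/mol barrier at B3LYP-D3(BJ)/def2-SVP in the gas phase, in electronic energy, above the complex of the two partners, and beside that stands a 9.4 kcal/mol barrier at ωB97M-V/def2-TZVP//B3LYP-D3(BJ)/def2-SVP in the gas phase, in electronic energy, above the complex of the two partners.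

Turn now to the events at C2, O1, O8 and H1. H1 is the atom that leaves one oxygen for the other, and C2 is the atom that takes on O1. Along the path the bonds change in one stage. Do O8-H1 and O1-H1 change together or one after the other? Along the path O8-H1 and O1-H1 change together. How do these two bonds stand at the transition state? At the transition state, O8-H1 and O1-H1 are about equally far along. At what place in the stretch is each bond half changed? C2-O1 is half changed at 42% of the stretch of the path in which the bonds change; O8-H1 is half changed at 37% of that stretch; O1-H1 is half changed at 37% of that stretch.

The transition state itself is the point to read for C2-O1, O8-H1 and O1-H1. 30% of the way along the stretch of the path in which the bonds change, the electronic energy at B3LYP-D3(BJ)/def2-SVP in the gas phase lies 9.5 kcal/mol above the complex of the two partners; C2-O1 measures 2.08 Å (bond order 0.28), O8-H1 measures 1.38 Å (0.33), O1-H1 measures 1.11 Å (0.55). The path goes on beyond the point at 30% of that stretch: the energy there is still 36.8 kcal/mol above the minimum at the product end of the path. The calculation gives a -27.3 kcal/mol reaction energy at B3LYP-D3(BJ)/def2-SVP in the gas phase, in electronic energy, between the minima at the two ends of the path.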